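Which end of `C#[N+][NH-]` bonds to which carbon of the ring double bond in `COCC1=CCCC1`, and how high is the barrier each way?

Start with the structures as drawn. In `COC[C:5]1=[CH:4]CCC1` the double bond joins C5 and C4 inside a ring of five atoms. C5 carries the methoxymethyl group and has no hydrogen, while C4 carries one hydrogen. Each of the two is also bonded to a methylene group of the ring. In `[CH:6]#[N+:8][NH-:7]` the atoms run C6, N8, N7. The end carbon C6 carries one hydrogen and a triple bond to N8, the central N8 has a formal positive charge, and the end nitrogen N7 carries one hydrogen and a formal negative charge. An addition has to join the two ends of this chain to the two ends of the double bond, and there are two ways of pairing them.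

The first is the methoxymethyl-bearing carbon at carbon path, `[CH:6]#[N+:8][NH-:7].COC[C:5]1=[CH:4]CCC1>>COC[C@@:5]12CCC[C@@H:4]1[NH:7][N:8]=[CH:6]2`. Here C6-C5 forms and N7-C4 forms, giving `COC[C@]12C=NN[C@H]1CCC2`. The second is the methoxymethyl-bearing carbon at nitrogen path, `[CH:6]#[N+:8][NH-:7].COC[C:5]1=[CH:4]CCC1>>COC[C@:5]12CCC[C@H:4]1[CH:6]=[N:8][NH:7]2`. Here C6-C4 forms and N7-C5 forms, giving `COC[C@:5]12CCC[C@H:4]1[CH:6]=[N:8][NH:7]2`. On either path two bonds form, the ring double bond drops to a single bond and the C6-N8 triple bond drops to a double bond. Each product holds a new ring of five atoms, made of C4, C5, C6, N8 and N7, fused to the old ring at C4 and C5. The two products differ in the new partner of C5: carbon C6 in the one, nitrogen N7 in the other.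

The forecaster reasoned that C6 would be the electrophilic end of the chain and N7 the nucleophilic end. It reasoned that C5 would best hold a developing positive charge. It expected that electron density would come mainly from C4. On electronic grounds C6 should bond to C4 and N7 to C5. The forecaster assumed that the carbon-carbon bond would be the more advanced of the two forming bonds. Bringing C6 onto the substituted C5 should then cost more than letting the slimmer nitrogen end reach it. The forecaster expected that the methoxymethyl-bearing carbon at nitrogen path would have the lower barrier.

For the energies, here the level is ωB97M-V/def2-TZVP//B3LYP-D3(BJ)/def2-SVP in the gas phase, energies are told in electronic energy and a barrier is measured from the separated molecules, save where something else is named. On the barriers, the blind forecast that the methoxymethyl-bearing carbon at nitrogen path would have the lower barrier does not hold: the barrier in electronic energy above the separated molecules at ωB97M-V/def2-TZVP//B3LYP-D3(BJ)/def2-SVP in the gas phase on the methoxymethyl-bearing carbon at carbon path, 7.8 kcal/mol, and that on the methoxymethyl-bearing carbon at nitrogen path, 7.7 kcal/mol, are about the same.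

For the bonds and atoms, the charges are IAO charges and the bond orders are of Wiberg's kind, in the IAO basis, at B3LYP-D3(BJ)/def2-SVP. At the transition state of each path the reacting atoms form a ring of five atoms. The transition state is early in both paths. C6-C5 has covered 25% of the way to its product bond order at the transition state of the methoxymethyl-bearing carbon at carbon path, and N7-C4 has covered 20% of the way to its product bond order. C6-C4 has covered 26% of the way to its product bond order at the transition state of the methoxymethyl-bearing carbon at nitrogen path, and N7-C5 has covered 19% of the way to its product bond order.

Set side by side, the barrier in electronic energy above the separated molecules at ωB97M-V/def2-TZVP//B3LYP-D3(BJ)/def2-SVP in the gas phase of the methoxymethyl-bearing carbon at nitrogen path and that of the methoxymethyl-bearing carbon at carbon path lie 0.1 kcal/mol apart, which counts as about the same. The methoxymethyl-bearing carbon at nitrogen path and the methoxymethyl-bearing carbon at carbon path lie too close to name a winner.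

Now the atoms of the dipole and of the ring. The two paths are about the same in the charge on C6 and the charge on N7, all at the transition state. The two ring carbons of the first path carry a charge of -0.03 e on C5 at the transition state of the methoxymethyl-bearing carbon at carbon path and a charge of -0.12 e on C4. Those of the second path carry a charge of 0.01 e on C5 at the transition state of the methoxymethyl-bearing carbon at nitrogen path and a charge of -0.16 e on C4.

For the two products, the reaction energy in electronic energy between the separate, relaxed molecules of the two sides at ωB97M-V/def2-TZVP//B3LYP-D3(BJ)/def2-SVP in the gas phase on the methoxymethyl-bearing carbon at nitrogen path, -71.2 kcal/mol, is lower than that on the methoxymethyl-bearing carbon at carbon path, -69.5 kcal/mol. For comparison, the barrier in electronic energy above the separated molecules at B3LYP-D3(BJ)/def2-SVP in the gas phase on the methoxymethyl-bearing carbon at carbon path, 4.2 kcal/mol, and that on the methoxymethyl-bearing carbon at nitrogen path, 3.9 kcal/mol, are about the same.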